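The two partners are `[CH:8]#[N+:3][NH-:7]` and `C[C:1]#[C:2]c1ccc(C#N)cc1`. One is a chain of three atoms, C8, N3 and N7. C8 carries one hydrogen and is triply bonded to N3. N3 bears the positive formal charge. N7 carries one hydrogen and the negative formal charge. The other partner holds a triple bond between C1 and C2. A methyl group sits on C1. A benzene ring sits on C2, and that ring bears a cyano group para to C2.

Which atoms can join? Each end of the chain can bond to either end of the triple bond, and a ring of five atoms closes either way. Path 1 is `[CH:8]#[N+:3][NH-:7].C[C:1]#[C:2]c1ccc(C#N)cc1>>C[c:1]1[cH:8][n:3][nH:7][c:2]1-c1ccc(C#N)cc1`: C8-C1 forms and N7-C2 forms. It ends in `C[c:1]1[cH:8][n:3][nH:7][c:2]1-c1ccc(C#N)cc1`, where N7 stands on the carbon that bears the aryl ring. Path 2 is `[CH:8]#[N+:3][NH-:7].C[C:1]#[C:2]c1ccc(C#N)cc1>>C[c:1]1[nH:7][n:3][cH:8][c:2]1-c1ccc(C#N)cc1`: C8-C2 forms and N7-C1 forms. It ends in `C[c:1]1[nH:7][n:3][cH:8][c:2]1-c1ccc(C#N)cc1`, where N7 stands on the carbon that bears the methyl group. In both products N3 stays between C8 and N7, and C8 and N7 each keep their hydrogen. The two paths differ in the places of the methyl group and the aryl ring around the new ring.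

Which pairing should have the lower barrier? The forecaster reasoned that the chain would be the electron-rich partner and that its largest orbital lobe would sit on C8. It reasoned that the cyano-bearing ring would make the other partner electron-poor. The lowest unoccupied orbital of that partner was expected to lean toward C1, the carbon remote from the ring. The forecaster thought that this would pair C8 with C1 and N7 with C2. Path 2 would put the large lobe on the aryl-bearing carbon, a mismatch of coefficients. The forecaster expected that path 1 would have the lower barrier.

The setting, unless another is named: electronic energy, ωB97M-V/def2-TZVP//B3LYP-D3(BJ)/def2-SVP, the gas phase, with a barrier measured from the complex of the two partners. As to the two barriers, the blind forecast that path 1 would have the lower barrier does not hold: the barrier in electronic energy above the complex of the two partners at ωB97M-V/def2-TZVP//B3LYP-D3(BJ)/def2-SVP in the gas phase on path 1, 14.3 kcal/mol, and that on path 2, 14.5 kcal/mol, are about the same.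

How wide is the gap between them? The barrier in electronic energy above the complex of the two partners at ωB97M-V/def2-TZVP//B3LYP-D3(BJ)/def2-SVP in the gas phase of path 2 and that of path 1 lie 0.2 kcal/mol apart, which counts as about the same. Path 1 and path 2 lie too close to name a winner.

What do the two saddle points look like, then? The bond orders are of Wiberg's kind, in the IAO basis, at B3LYP-D3(BJ)/def2-SVP. With that measure in hand, take the pairing of path 1 and ask how far each new bond has come. C8-C1 stands at 19% of its change in bond order at the transition state of path 1, and N7-C2 stands at 13% of its change in bond order.

The same question goes to the other pairing. C8-C2 stands at 17% of its change in bond order at the transition state of path 2, and N7-C1 stands at 16% of its change in bond order. C8-C2 and N7-C1 are about equally far along at the transition state of path 2.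

Where do the saddle points stand along their paths? The transition state is early in both paths. Setting the two pairs of new bonds side by side, the mean share of their change in bond order that the two forming bonds have made at the transition state of path 1, 16%, and that at the transition state of path 2, 17%, are about the same.

How evenly do the two new bonds of each path move? The synchronicity at the transition state of path 2, 0.97, is larger than that at the transition state of path 1, 0.83.

What remains is the energy of the two ring products, each counted from the minimum at the start of its own path. The reaction energy in electronic energy between the minima at the two ends of the path at ωB97M-V/def2-TZVP//B3LYP-D3(BJ)/def2-SVP in the gas phase on path 2, -105.3 kcal/mol, is lower than that on path 1, -103.5 kcal/mol.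

One pair of barriers is still open, the pair from the level of the geometries. There the calculation has a barrier on path 1 of 13.2 kcal/mol in electronic energy above the complex of the two partners at B3LYP-D3(BJ)/def2-SVP in the gas phase. Beside it stands a barrier on path 2 of 13.7 kcal/mol in electronic energy above the complex of the two partners at B3LYP-D3(BJ)/def2-SVP in the gas phase.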